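Look at the reaction as drawn, `N=[C:3]=[CH:2][CH:7]=[CH2:1].C=[CH:8]O>>[H]/N=[C:3](/[CH:2]=[CH:7]\[CH3:1])[C:8](=C)O`, and ask which bonds have to be made and broken. Two bonds form, C1-H8 and C8-C3, and one breaks, C8-H8. So H8 moves from C8 to C1, which becomes a methyl carbon, and C8 attaches to C3. What happens to the bonds in the chain between them? C3-C2 drops to a single bond, C2-C7 rises to a double bond and C1-C7 drops to a single bond. And the nitrogen? It stays on C3, just as the hydroxyl group stays on C8. Now count C1, C7, C2, C3, C8 and H8: at the saddle point, the reacting atoms form a ring of six atoms.

Where do the structures come from? The saddle point and the minima on both sides were optimised at B3LYP-D3(BJ)/def2-SVP, and every other level here is a single point on those geometries. That leaves you two questions. How high is the barrier at each level, and how far does each single point stand from the geometry's own level?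

Let us fix the convention: the level is B3LYP-D3(BJ)/def2-SVP in the gas phase and the energies are given in electronic energy, unless something else is named; a barrier is counted from the separated molecules. For the two separate molecules you began with, the calculation gives a barrier of 37.2 kcal/mol in electronic energy above the separated molecules at B3LYP-D3(BJ)/def2-SVP in the gas phase.

Now keep the structures and change the level. The first single point gives a barrier of 44.9 kcal/mol in electronic energy above the separated molecules at M06-2X/def2-TZVP//B3LYP-D3(BJ)/def2-SVP in the gas phase. The second gives a barrier of 45.0 kcal/mol in electronic energy above the separated molecules at ωB97M-V/def2-TZVP//B3LYP-D3(BJ)/def2-SVP in the gas phase.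

What are the shifts? Take them in the same order. Going from B3LYP-D3(BJ)/def2-SVP to M06-2X/def2-TZVP//B3LYP-D3(BJ)/def2-SVP, in electronic energy in the gas phase, raises the barrier, counted from the separated molecules, by 7.7 kcal/mol. For the second single point, going from B3LYP-D3(BJ)/def2-SVP to ωB97M-V/def2-TZVP//B3LYP-D3(BJ)/def2-SVP, in electronic energy in the gas phase, raises the barrier, counted from the separated molecules, by 7.8 kcal/mol.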